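The forecaster saw the structures, the bonds that change, the level and the medium, and it saw no number from the calculation. This is the step it had in front of it: `C/[N+:3]([CH2-:5])=[CH:9]\c1ccc(F)cc1.C[CH:4]=[CH2:7]>>C[N:3]1[CH2:5][CH2:7][C@@H:4](C)[C@H:9]1c1ccc(F)cc1`. As drawn, from left to right, this step is a 1,3-dipolar cycloaddition of an azomethine ylide to an alkene. Partner A is `[CH2-:5]/[N+:3](C)=[CH:9]/c1ccc(F)cc1`, which bears N3, C5 and C9, and partner B is `[CH2:7]=[CH:4]C`, which bears C4 and C7.

Reading the drawing is the easy part. In partner A, N3 carries a methyl group and is bonded to both C5 and C9. C5 is a bare methylene end, and C9 carries the fluorophenyl group. In partner B, C7 is the methylene end and C4 carries the methyl group. The new bonds are C5-C7 and C9-C4, and they close a five-membered ring with N3 in it. C9-N3 and C4-C7 drop to single bonds.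

The forecaster reasoned that propene had no activating group, so the barrier should be higher than for an electron-poor alkene. It judged that ylides of this type were very reactive dipoles. The forecaster expected the barrier from the complex to include a cost for fixing the two partners in the cyclic arrangement. Its figure for the barrier came from weighing these points.

The forecaster reasoned that closing the ring would trade a pi system and a dipole for two strong sigma bonds. It expected a strongly exothermic step, and that should place the transition state early. The forecaster pictured both forming bonds still long at that point.

The forecaster thought that C5 and C7 could approach each other easily as two unsubstituted methylene ends, so C5-C7 should be the shorter bond. C9-C4 should be noticeably longer, with the fluorophenyl group on C9 and the methyl group on C4.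

Start with the optimised saddle point, where the reacting atoms form a ring of five atoms in the endo arrangement. At the methylene ends the structure has C5-C7 measuring 2.35 Å at the transition state. The forecast of 2.20 Å for C5-C7 is 0.15 Å shorter than the calculated value and counts as a hit. Across the ring from that contact sits C9-C4 measuring 2.55 Å. The forecast of 2.48 Å for C9-C4 is 0.07 Å shorter than the calculated value and counts as a hit. Setting the two contacts side by side, C9-C4 at the transition state, 2.55 Å, is longer than C5-C7, 2.35 Å. For scale, the ring in the product has C9-C4 measuring 1.58 Å at the product end of the path and C5-C7 measuring 1.54 Å.

Distances are only one way of looking at a bond. From here on, bond orders are Wiberg bond orders in the IAO basis and charges are IAO charges, at B3LYP-D3(BJ)/def2-SVP. The new contacts appear as C9-C4 with a bond order of 0.22 at the transition state and C5-C7 with a bond order of 0.30. The bonds of the starting partners stand at C9-N3 with a bond order of 1.26, C5-N3 with a bond order of 1.31 and C4-C7 with a bond order of 1.65. Measured against the whole change, C9-C4 stands at 21% of its change in bond order, and C5-C7 stands at 27% of its change in bond order. On average the two forming bonds stand at 24% of their change in bond order, and the structure has a synchronicity of 0.86 at the transition state. The blind forecast that the transition state would be early holds: the saddle point is early. The path has a single stage.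

Now the four carbons that take part in the new bonds. At the methylene end of partner A the path runs from C5 with a charge of -0.32 e at the reactant end of the path to C5 with a charge of -0.26 e at the transition state. At the aryl-bearing end it runs from C9 with a charge of -0.17 e at the reactant end of the path to C9 with a charge of -0.13 e at the transition state. On partner B it runs from C4 with a charge of -0.11 e at the reactant end of the path to C4 with a charge of -0.15 e at the transition state. Its methylene end goes from C7 with a charge of -0.31 e at the reactant end of the path to C7 with a charge of -0.31 e at the transition state.

The orbitals of the separate partners come next. Partner A has the HOMO of partner A at -4.3 eV at B3LYP-D3(BJ)/def2-SVP and the LUMO of partner A at -1.1 eV at B3LYP-D3(BJ)/def2-SVP. Partner B has the HOMO of partner B at -7.0 eV at B3LYP-D3(BJ)/def2-SVP and the LUMO of partner B at 0.4 eV at B3LYP-D3(BJ)/def2-SVP. Pairing them across the two molecules, the gap from the HOMO of partner A to the LUMO of partner B at B3LYP-D3(BJ)/def2-SVP, 4.8 eV, is smaller than the gap from the HOMO of partner B to the LUMO of partner A at B3LYP-D3(BJ)/def2-SVP, 5.9 eV.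

That leaves the energies. Energies are given in free energy (low modes after Grimme, 1 atm) at ωB97M-V/def2-TZVP//B3LYP-D3(BJ)/def2-SVP in the gas phase and a barrier is counted from the complex of the two partners, unless something else is named. Getting into shape has its price for each molecule. Partner A needs 6.5 kcal/mol of electronic energy to distort partner A into its transition-state shape at B3LYP-D3(BJ)/def2-SVP in the gas phase. Partner B needs 4.8 kcal/mol of electronic energy to distort partner B into its transition-state shape at B3LYP-D3(BJ)/def2-SVP in the gas phase. Against that price stands an electronic interaction energy of -13.8 kcal/mol between the two distorted partners at the transition state at B3LYP-D3(BJ)/def2-SVP in the gas phase. The whole step comes to a reaction energy of -53.7 kcal/mol between the minima at the two ends of the path, in free energy (low modes after Grimme, 1 atm) at ωB97M-V/def2-TZVP//B3LYP-D3(BJ)/def2-SVP in the gas phase. The climb to the saddle point comes out as a barrier of 6.8 kcal/mol above the complex of the two partners, in free energy (low modes after Grimme, 1 atm) at ωB97M-V/def2-TZVP//B3LYP-D3(BJ)/def2-SVP in the gas phase. The blind forecast of 21.0 kcal/mol for the barrier in free energy (low modes after Grimme, 1 atm) above the complex of the two partners at ωB97M-V/def2-TZVP//B3LYP-D3(BJ)/def2-SVP in the gas phase lies 14.2 kcal/mol over the calculated value.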